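Question: how does the step `O=[S@:2](c1ccccc1)[O:1][CH2:4][C:7]#[C:3]c1c(F)c(F)c(F)c(F)c1F>>O=[S@:2](c1ccccc1)(=[O:1])[C:3](c1c(F)c(F)c(F)c(F)c1F)=[C:7]=[CH2:4]` run, bond by bond, and how high is its barrier?

S2 carries a phenyl ring and a doubly bonded oxygen, and its third neighbour is O1. O1 leads to the methylene carbon C4, and C4 is joined to C7. C7 is triply bonded to C3, and C3 bears the pentafluorophenyl ring. As drawn, from left to right, this step is a [2,3] rearrangement of a propargyl sulfinate to an allenyl sulfone. Comparing the two sides, C3-S2 forms and C4-O1 breaks. The chain between them is redrawn as well: C7-C4 rises to a double bond, O1-S2 rises to a double bond, and the triple bond C3-C7 becomes a double bond. At the transition state the reacting atoms form a ring of five atoms.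

Two questions are open. Which of the two bonds, the new one at sulfur or the old one at oxygen, has come further at the transition state? And what happens to the charge on S2 and on C3, the two atoms that become bonded?

The optimised saddle point has 1.93 Å for C3-S2 and 1.62 Å for C4-O1 at the transition state. For comparison, the path contains a C4-O1 distance of 1.42 Å at the reactant end of the path and a C3-S2 distance of 1.84 Å at the product end of the path. Distances alone do not give the progress of each bond, and bond orders are the next measure. Charges are IAO charges and bond orders are Wiberg bond orders in the IAO basis, at B3LYP-D3(BJ)/def2-SVP. C3-S2 has made 89% of its change in bond order at the transition state, while C4-O1 has made 29% of its change in bond order. At the transition state, C3-S2 is further along than C4-O1. Along the redrawn chain, the saddle point has a bond order of 1.24 for C7-C4 at the transition state and a bond order of 0.87 for O1-S2.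

Where does this point lie between the two ends? The transition state is central, and on average the two forming and breaking bonds stand at 59% of their change in bond order at the transition state. The relation between the two bonds comes out as a synchronicity of 0.49 at the transition state.

For the charges, the calculation places S2 with a charge of 1.23 e at the reactant end of the path beside S2 with a charge of 1.69 e at the transition state. On the carbon side it places C3 with a charge of -0.05 e at the reactant end of the path beside C3 with a charge of -0.22 e at the transition state.

How high is the climb, and where does the step end? The level is ωB97X-D/def2-SVP//B3LYP-D3(BJ)/def2-SVP in the gas phase and the energies are given in electronic energy, unless something else is named; a barrier is counted from the minimum at the reactant end of the path. The step has a barrier above the minimum at the reactant end of the path, in electronic energy at ωB97X-D/def2-SVP//B3LYP-D3(BJ)/def2-SVP in the gas phase that comes to 33.4 kcal/mol. It ends with a reaction energy of -1.1 kcal/mol between the minima at the two ends of the path, in electronic energy at ωB97X-D/def2-SVP//B3LYP-D3(BJ)/def2-SVP in the gas phase. The def2-SVP basis is too small for the bonds of oxidised sulfur. With the geometries unchanged, a better level, ωB97M-V/def2-TZVP, gives this step a barrier of 25.8 kcal/mol and a reaction energy of -13.0 kcal/mol.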